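Bonds to settle, reading off `Fc1ccc([C@@H:9]2[CH:5]=[CH:8][CH2:7][N:6]=[N:3]2)cc1>>Fc1ccc(/[CH:9]=[CH:5]/[CH:8]=[CH2:7])cc1.[N:6]#[N:3]`: C9-N3 breaks, C7-N6 breaks, and no new pair of atoms gets joined.

The step drawn here, read from left to right, is a retro-Diels-Alder loss of dinitrogen from a 3,6-dihydropyridazine to a diene.

The left side is one molecule, a six-membered ring of four carbons and two nitrogens, with a para-fluorophenyl group on one ring carbon. Going round as drawn: N3 is bonded to C9, C9 to C5, C5 to C8, C8 to C7, C7 to N6, and N6 to N3. C5-C8 is the carbon-carbon double bond of the ring, and N6-N3 is the nitrogen-nitrogen double bond. C9 carries the aryl group and one hydrogen, and it is the one stereocentre drawn. C7 is a methylene with two hydrogens, and N3 and N6 carry no hydrogen.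

The right side is two molecules. One is dinitrogen, made of N6 and N3 alone, where N6-N3 rises to a triple bond. The other is an open chain of four carbons, with the aryl group on C9 at one end and a methylene end at C7. In this diene C9-C5 rises to a double bond, C8-C7 rises to a double bond, and C5-C8 drops to a single bond. The C9-C5 double bond is drawn trans, and C9 is no stereocentre on this side.

A reaction energy is the difference between the separate, relaxed molecules of the two sides; the energies are electronic, in the gas phase; both levels are run on one set of geometries, from B3LYP-D3(BJ)/def2-SVP. From B3LYP-D3(BJ)/def2-SVP to ωB97M-V/def2-TZVP this step's reaction energy goes from -37.8 kcal/mol to -40.8 kcal/mol; that is a shift of -3.0 kcal/mol. In this class, with 345 steps counted, the median shift is -5.0 kcal/mol and eight of ten fall between -6.5 kcal/mol and -3.4 kcal/mol; among those counted, this step lies over that span. For a further step of this class, the reaction energy at ωB97M-V/def2-TZVP is estimated as the one at B3LYP-D3(BJ)/def2-SVP less 5.0 kcal/mol; 1.6 kcal/mol is the margin, as far as that span reaches from the median; such a margin covers the move from one level to the other and says nothing of the error left at the second. For this step the rule yields -37.8 kcal/mol less 5.0 kcal/mol, that is -42.8 kcal/mol, where ωB97M-V/def2-TZVP gives -40.8 kcal/mol, 2.0 kcal/mol away, outside the margin.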